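`CC(=O)[C:4]#[N+:1][O-:6].CN(C)[CH:8]=[CH2:3]`

Two bonds have to be made here, C4-C8 and O6-C3, and nothing is cut outright. The partners are the acetyl nitrile oxide `CC(=O)[C:4]#[N+:1][O-:6]` and the enamine `CN(C)[CH:8]=[CH2:3]`. C4 is the carbon of the nitrile oxide that carries the acetyl group, N1 is its nitrogen and O6 is the terminal oxygen with the formal negative charge. In the enamine, C8 bears the dimethylamino group and C3 is the plain methylene end.

Joining C4 to C8 and O6 to C3 closes a ring of five atoms, and the product is `CC(=O)[C:4]1=[N:1][O:6][CH2:3][C@@H:8]1N(C)C`. In that ring the dimethylamino group sits on the carbon next to the one that holds the acetyl group, and the methylene carbon is bonded to oxygen. The drawn structures show two further changes. C4-N1 drops to a double bond from the triple bond of the nitrile oxide. C8-C3 drops to a single bond from the double bond of the enamine. At the saddle point the reacting atoms C4, N1, O6, C3 and C8 form a ring of five atoms.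

What a chemist planning this cycloaddition wants to know comes down to a few questions. How high is the climb? Where on the way does the top lie? Do the bonds change in one go, or is there a pause with one bond made and the other still open? And where do the two new bonds stand at chosen places between the two ends?

Two conventions are needed for reading the path. On the energies, energies are given in electronic energy at B3LYP-D3(BJ)/def2-SVP in the gas phase, unless something else is named, and a barrier is counted from the complex of the two partners. On the bonding, by bond order is meant the Wiberg bond order in the IAO basis, by charge the IAO charge.

Start on the reactant side of the summit and look at the two gaps that must close, carbon to carbon and oxygen to carbon. In the calculation, at 24% of the stretch of the path in which the bonds change the electronic energy at B3LYP-D3(BJ)/def2-SVP in the gas phase is 16.2 kcal/mol above the complex of the two partners, with C4-C8 at 2.28 Å (bond order 0.19), O6-C3 at 2.52 Å (0.14).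

Next comes the summit itself. As for its position, the transition state lies at 36% of the stretch of the path in which the bonds change, and judged by how far the bond changes have come, the transition state is early. The optimised saddle point stands for a barrier in electronic energy above the complex of the two partners at B3LYP-D3(BJ)/def2-SVP in the gas phase that comes to 17.1 kcal/mol. Energies taken again on the same geometries yield a barrier in electronic energy above the complex of the two partners at ωB97M-V/def2-TZVP//B3LYP-D3(BJ)/def2-SVP in the gas phase that comes to 20.1 kcal/mol.

Then there is the question of a pause on the way. On that, along the path the bonds change in one stage. Each new bond also has its own marker of progress. For the carbon-carbon bond, C4-C8 reaches half of its change at 48% of the stretch of the path in which the bonds change. For the oxygen-carbon bond, O6-C3 reaches half of its change at 58% of that stretch.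

What remains is the product end. The things to look at there are the same two distances in the closed ring, now with their bond orders, and the energy against the starting complex. Computed for that end, at 99% of the stretch of the path in which the bonds change the electronic energy at B3LYP-D3(BJ)/def2-SVP in the gas phase is 21.4 kcal/mol below the complex of the two partners, with C4-C8 at 1.57 Å (bond order 0.92), O6-C3 at 1.61 Å (0.85).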